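`FC(F)(F)[C:7]#[N+:4][O-:9].C/[CH:2]=[N:1]/C`

What bonds change when these two molecules react, and how high is the barrier of that step? A trifluoromethyl group sits on C7, and a methyl group sits on each of the atoms N1 and C2, in the reaction `FC(F)(F)[C:7]#[N+:4][O-:9].C/[CH:2]=[N:1]/C>>C[C@@H:2]1[O:9][N:4]=[C:7](C(F)(F)F)[N:1]1C`. The step drawn here, read from left to right, is a 1,3-dipolar cycloaddition of a nitrile oxide to an imine.

One reactant, `FC(F)(F)[C:7]#[N+:4][O-:9]`, offers a chain of three reacting atoms: C7, N4 and O9. C7 is triply bonded to N4, and its one further substituent is the trifluoromethyl group. N4 carries a positive formal charge. O9, bonded to N4 alone, carries a negative formal charge. The other reactant, `C/[CH:2]=[N:1]/C`, offers two reacting atoms, joined by the N1-C2 double bond. C2 bears a hydrogen and a methyl group, N1 bears a methyl group and no hydrogen, and neither atom carries a formal charge.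

Two bonds form. C7-N1 is the new bond from the carbon end of the chain to the nitrogen of the imine, and O9-C2 is the new bond from the oxygen end of the chain to the carbon of the imine. N1-C2 drops to a single bond, and C7-N4 drops to a double bond. No hydrogen moves and no atom leaves.

The product, `C[C@@H:2]1[O:9][N:4]=[C:7](C(F)(F)F)[N:1]1C`, holds a new ring of C2, O9, N4, C7 and N1, and it carries no formal charges. C7 now bears the trifluoromethyl group, N1 and a double bond to N4. C2 bears O9, N1, its methyl group and its hydrogen, and it is drawn with a defined configuration. N1 bears C7, C2 and its methyl group.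

Electronic energies in the gas phase, barriers from the separated molecules; both levels on geometries from B3LYP-D3(BJ)/def2-SVP. This step's barrier is 2.1 kcal/mol at B3LYP-D3(BJ)/def2-SVP and 7.0 kcal/mol at ωB97M-V/def2-TZVP: it moves by +4.9 kcal/mol. In its class, 50 steps computed alike, the same change comes to +4.3 kcal/mol in the median and to between +3.3 kcal/mol and +5.4 kcal/mol in eight of ten: this step lies inside that span. In eight of ten or more of these steps the class's median, added to the barrier at B3LYP-D3(BJ)/def2-SVP, gave the barrier at ωB97M-V/def2-TZVP to within 1.1 kcal/mol: on a next step of the class computed alike allow for that much. On this step itself 2.1 kcal/mol with the median added gives 6.4 kcal/mol, 0.6 kcal/mol from the 7.0 kcal/mol at ωB97M-V/def2-TZVP: within that allowance; taken as it is, the barrier at B3LYP-D3(BJ)/def2-SVP misses that at ωB97M-V/def2-TZVP by 4.9 kcal/mol; this step is one of the 50 steps counted.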